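`C[N:2]=[N+:3]=[N-:7].N#CC[C:4]1=[CH:1]CCCC1`

How does the barrier of this azide and alkene ring closure change when the group on N2 is swapped, and what goes along with it?

Start with the drawings, and look at what sits on the reacting atoms. The alkene partner is the same in all four reactions: `N#CC[C:4]1=[CH:1]CCCC1`. Its double bond lies in a six-membered carbon ring. C4 carries a cyanomethyl arm and no hydrogen, while C1, its partner across the double bond, carries one hydrogen. The other partner is an azide, a chain of three nitrogens, and in the methyl case it is `C[N:2]=[N+:3]=[N-:7]`. N2 bears the group, N3 is the central nitrogen with the formal plus charge, and N7 is the free end with the formal minus charge.

Here is the whole reaction, drawn for the methyl member: `C[N:2]=[N+:3]=[N-:7].N#CC[C:4]1=[CH:1]CCCC1>>C[N:2]1[N:3]=[N:7][C@H:1]2CCCC[C@@:4]12CC#N`. Read it slowly, atom by atom. Two new bonds form in the same step, N2-C4 and N7-C1. The reacting atoms N2, N3, N7, C1 and C4 make up a ring of five atoms at the transition state. C4-C1 drops to a single bond, and N2-N3 drops to a single bond. All of this is shared by the four members.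

What differs sits on N2 alone, directly on one of the two forming bonds. In the ethyl member the azide is `CC[N:2]=[N+:3]=[N-:7]`, with a methylene on N2 and a methyl group attached to it. In the cyanomethyl member it is `N#CC[N:2]=[N+:3]=[N-:7]`, again with a methylene on N2, this time bearing a cyano group. That is the same kind of arm that C4 carries on the alkene. In the vinyl member it is `C=C[N:2]=[N+:3]=[N-:7]`, and here the carbon on N2 is itself part of a carbon-carbon double bond. So the drawings give two groups: in the methyl, ethyl and cyanomethyl members N2 is bonded to a saturated carbon, and in the vinyl member it is bonded to an unsaturated one.

Before any energy appears, it helps to see how a forecaster reasoned from such drawings alone. The forecaster reasoned that the alkene would be roughly neutral. It reasoned that the barrier would depend chiefly on how well the azide could accept electron density and how far it would have to bend from its linear shape. The forecaster expected the cyanomethyl group to withdraw electrons through its methylene and to make the azide a better acceptor with no conjugation to give up. It expected that this member would have the lowest barrier. The forecaster thought that the vinyl group would also help, but that part of the gain would go into bending a conjugated azide. It judged that vinyl would come second. The forecaster argued that methyl and ethyl would be weak donors and would make the azide a poorer acceptor. It reasoned that ethyl would donate slightly more and would end marginally above methyl.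

Now we can go to the calculation. For the energies, note that what follows is electronic energy at ωB97M-V/def2-TZVP on geometries from B3LYP-D3(BJ)/def2-SVP in the gas phase, with each barrier counted from the separated molecules, wherever nothing else is named.

The blind forecast that the barriers would rise in the order the cyanomethyl member, the vinyl member, the methyl member and the ethyl member does not hold: in rising order of the barrier in electronic energy above the separated molecules at ωB97M-V/def2-TZVP//B3LYP-D3(BJ)/def2-SVP in the gas phase: the cyanomethyl member, 17.8 kcal/mol; the ethyl member, 20.4 kcal/mol, and the methyl member, 20.4 kcal/mol, about the same; the vinyl member, 22.0 kcal/mol.

Across the four members the calculation places a range of 4.2 kcal/mol between the lowest and the highest value of the barrier in electronic energy above the separated molecules at ωB97M-V/def2-TZVP//B3LYP-D3(BJ)/def2-SVP in the gas phase in the series. In a second set of barriers, the series shows a range of 4.5 kcal/mol between the lowest and the highest value of the barrier in electronic energy above the separated molecules at B3LYP-D3(BJ)/def2-SVP in the gas phase in the series.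

Let us take the other quantities one at a time. Look at the two forming bonds at the saddle point, beginning with the two azides that have a plain alkyl group on N2: N7-C1 at the transition state of the methyl member, 2.09 Å, is shorter than N2-C4, 2.14 Å, and N7-C1 at the transition state of the ethyl member, 2.08 Å, is shorter than N2-C4, 2.14 Å. With the cyano group in the chain on N2, N2-C4 at the transition state of the cyanomethyl member, 2.17 Å, is longer than N7-C1, 2.07 Å. For the azide with the double bond attached to N2, N7-C1 at the transition state of the vinyl member, 2.09 Å, is shorter than N2-C4, 2.17 Å.

How evenly do the two bonds change, and how far have they come? One convention is needed for that: bond orders are Wiberg bond orders in the IAO basis, at B3LYP-D3(BJ)/def2-SVP. For the evenness, the calculation assigns a synchronicity of 0.91 at the transition state of the methyl member, beside a synchronicity of 0.87 at the transition state of the cyanomethyl member. Alongside these stand a synchronicity of 0.88 at the transition state of the vinyl member and a synchronicity of 0.90 at the transition state of the ethyl member.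

For the distance covered, on average the two forming bonds stand at 38% of their change in bond order at the transition state of the methyl member, and on average the two forming bonds stand at 37% of their change in bond order at the transition state of the cyanomethyl member. Likewise, on average the two forming bonds stand at 36% of their change in bond order at the transition state of the vinyl member, and on average the two forming bonds stand at 38% of their change in bond order at the transition state of the ethyl member. As for the place of the saddle point on the path, the transition state is early in all four members.

One quantity remains, the energy of the whole ring closure, from the two partners to the finished bicyclic product. Begin with a reaction energy of -31.6 kcal/mol in electronic energy between the separate, relaxed molecules of the two sides at ωB97M-V/def2-TZVP//B3LYP-D3(BJ)/def2-SVP in the gas phase for the methyl member. Beside it stands a reaction energy of -32.1 kcal/mol in electronic energy between the separate, relaxed molecules of the two sides at ωB97M-V/def2-TZVP//B3LYP-D3(BJ)/def2-SVP in the gas phase for the cyanomethyl member. Then comes a reaction energy of -30.5 kcal/mol in electronic energy between the separate, relaxed molecules of the two sides at ωB97M-V/def2-TZVP//B3LYP-D3(BJ)/def2-SVP in the gas phase for the vinyl member. The remaining value is a reaction energy of -31.0 kcal/mol in electronic energy between the separate, relaxed molecules of the two sides at ωB97M-V/def2-TZVP//B3LYP-D3(BJ)/def2-SVP in the gas phase for the ethyl member.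

Does the reaction energy go along with the barrier here?

Among the four members, in every pair that differs in both, the lower barrier in electronic energy above the separated molecules at ωB97M-V/def2-TZVP//B3LYP-D3(BJ)/def2-SVP in the gas phase goes with the lower reaction energy between the separate, relaxed molecules of the two sides; in two further pairs the barrier differs though the reaction energy does not.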